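How high is the barrier of this step, when one saddle point can be quoted as so many different numbers?

Start with the drawing: `CO/[CH:3]=[CH:5]/[CH:9]=[CH2:6].FC(F)[CH:8]=[O:1]>>CO[C@@H:3]1[CH:5]=[CH:9][CH2:6][C@@H:8](C(F)F)[O:1]1`. The diene `[CH2:6]=[CH:9]/[CH:5]=[CH:3]/OC` carries a methoxy group on C3, at one end of the chain C3, C5, C9, C6; the other end, C6, is a plain methylene carbon. The aldehyde `[O:1]=[CH:8]C(F)F` carries a difluoromethyl group on C8, the carbon of the C8-O1 double bond. Two bonds form, C6-C8 and C3-O1, and they close a ring of six atoms. C9-C5 rises to a double bond, while C5-C3, C6-C9 and C8-O1 each drop to a single bond.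

As drawn, from left to right, this step is a hetero-Diels-Alder reaction of a diene with a heterodienophile.

The saddle point here is the exo one, with the difluoromethyl group as the reference.

From the structures one would expect the methoxy group to push electron density toward C6. The forecaster reasoned that C6 would attack C8 as the nucleophilic end. The difluoromethyl group should make C8 a good electrophile. The forecaster thought that this pairing would lower the barrier. For the reaction energy, the forecaster argued that the strong carbonyl pi bond would make the step less favourable than an all-carbon cycloaddition. The new carbon-oxygen single bond should only partly repay it. The ring oxygen beside the methoxy-bearing carbon should add some stabilization. The forecaster concluded that the step would still be moderately exothermic.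

Now we need a frame for the numbers. The setting, unless another is named: electronic energy, ωB97M-V/def2-TZVP//B3LYP-D3(BJ)/def2-SVP, the gas phase, with a barrier measured from the separated molecules.

In this frame the calculation finds a barrier of 13.0 kcal/mol at ωB97M-V/def2-TZVP//B3LYP-D3(BJ)/def2-SVP in the gas phase, in electronic energy, above the separated molecules. The blind forecast of 15.0 kcal/mol for the barrier in electronic energy above the separated molecules at ωB97M-V/def2-TZVP//B3LYP-D3(BJ)/def2-SVP in the gas phase lies 2.0 kcal/mol over the calculated value and counts as a hit.

Now walk through the kinds of energy, one at a time. The first stop is a barrier of 15.1 kcal/mol at ωB97M-V/def2-TZVP//B3LYP-D3(BJ)/def2-SVP in the gas phase, in electronic energy with zero-point energy, above the separated molecules. The next stop is a barrier of 14.1 kcal/mol at ωB97M-V/def2-TZVP//B3LYP-D3(BJ)/def2-SVP in the gas phase, in enthalpy, above the separated molecules.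

The free energy of activation is the difference in free energy between the saddle point and the separated reactants, the quantity that enters a rate constant.

Its plain form comes to a barrier of 28.5 kcal/mol at ωB97M-V/def2-TZVP//B3LYP-D3(BJ)/def2-SVP in the gas phase, in free energy (harmonic, 1 atm), above the separated molecules. A change of standard state leads to a barrier of 26.6 kcal/mol at ωB97M-V/def2-TZVP//B3LYP-D3(BJ)/def2-SVP in the gas phase, in free energy (harmonic, 1 M), above the separated molecules. The treatment of low modes brings a barrier of 29.1 kcal/mol at ωB97M-V/def2-TZVP//B3LYP-D3(BJ)/def2-SVP in the gas phase, in free energy (low modes after Grimme, 1 atm), above the separated molecules. With both changes in place, we arrive at a barrier of 27.2 kcal/mol at ωB97M-V/def2-TZVP//B3LYP-D3(BJ)/def2-SVP in the gas phase, in free energy (low modes after Grimme, 1 M), above the separated molecules.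

Now keep the structures and change the method. Keeping the structures of the saddle point and of the minima on both sides as B3LYP-D3(BJ)/def2-SVP gave them, the barrier in electronic energy above the separated molecules in the gas phase is 7.1 kcal/mol at B3LYP-D3(BJ)/def2-SVP, 6.5 kcal/mol at B3LYP-D3(BJ)/6-31G(d), 11.7 kcal/mol at B3LYP-D3(BJ)/def2-TZVP, 12.7 kcal/mol at M06-2X/def2-TZVP and 13.0 kcal/mol at ωB97M-V/def2-TZVP.

Take the shifts in turn. Set against B3LYP-D3(BJ)/def2-SVP, B3LYP-D3(BJ)/6-31G(d)//B3LYP-D3(BJ)/def2-SVP moves the barrier, counted from the separated molecules, by 0.6 kcal/mol: the two values count as about the same; both barriers are in electronic energy in the gas phase. Next, set against B3LYP-D3(BJ)/def2-SVP, B3LYP-D3(BJ)/def2-TZVP//B3LYP-D3(BJ)/def2-SVP raises the barrier, counted from the separated molecules, by 4.6 kcal/mol; both barriers are in electronic energy in the gas phase. And finally, set against B3LYP-D3(BJ)/def2-SVP, M06-2X/def2-TZVP//B3LYP-D3(BJ)/def2-SVP raises the barrier, counted from the separated molecules, by 5.6 kcal/mol; both barriers are in electronic energy in the gas phase.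

Where does the step lead? The path ends at a reaction energy of -34.2 kcal/mol at ωB97M-V/def2-TZVP//B3LYP-D3(BJ)/def2-SVP in the gas phase, in electronic energy, between the minima at the two ends of the path. The calculation also gives a reaction energy of -29.4 kcal/mol at B3LYP-D3(BJ)/def2-SVP in the gas phase, in electronic energy, between the minima at the two ends of the path. The two sides show a reaction energy of -38.0 kcal/mol at ωB97M-V/def2-TZVP//B3LYP-D3(BJ)/def2-SVP in the gas phase, in electronic energy, between the separate, relaxed molecules of the two sides. The blind forecast of -23.0 kcal/mol for the reaction energy in electronic energy between the separate, relaxed molecules of the two sides at ωB97M-V/def2-TZVP//B3LYP-D3(BJ)/def2-SVP in the gas phase lies 15.0 kcal/mol over the calculated value.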